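How high is the barrier to turning the amide group of this compound about its carbon-nitrogen bond? The drawing comes first: `[C@H:3](N1CCN(CC1)S(=O)(c1ccc(cc1)C(C)(C)C)=O)([C:5]([N:1]1[CH2:6]CC[CH2:2]1)=[O:4])CCC`. What happens here is a turn around the carbon-nitrogen bond of a tertiary amide. The moving part is C5-N1, which joins the carbonyl carbon C5 to N1 of a pyrrolidine ring, with the ring carbons C2 and C6 attached to N1. C5 also holds O4 and C3, and C3 carries a propyl chain and a piperazine ring, whose far nitrogen bears a sulfonyl group on a benzene ring with a tert-butyl group. The origin of the energies and structures is OrbMol v2, which is a neural network potential. A forecast was made beforehand from the kind of step, the drawing and a short note on the start, with no number in hand.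

The forecaster reasoned that the turn swapped the ring methylenes C2 and C6 across the carbonyl, leaving start and end almost equal in energy and differing only in how the ring packed against the branched carbon C3. The barrier was taken to come mainly from breaking the overlap between the nitrogen lone pair and the carbonyl, and the pyrrolidine ring, holding nitrogen almost flat, was judged a good donor that pushed the barrier toward the upper end for simple amides. Against that, the forecaster saw crowding at C3, whose substituents pressed on the ring methylene opposite O4 in the ground state, a strain that would ease at the saddle with the ring perpendicular to the carbonyl plane. The electron-withdrawing amino group on C3 was counted as minor, and the isolated molecule, with nothing around it to stabilise its polar ground state, was thought to keep the barrier moderate. At the saddle, the forecaster expected nitrogen to pyramidalise and the axis to stretch toward a near-single bond. The sulfonyl and tert-butyl aryl end was set aside as a remote spectator.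

Barriers count from the first minimum, as gas-phase electronic energy. The calculation shows a 17.4 kcal/mol barrier. A single starting conformer lies behind the barrier. The guess of 16.0 kcal/mol for the barrier proved 1.4 kcal/mol too low. End minus start comes to 0.2 kcal/mol, and the two count as level. C6 and C2 trade places: C6 is on the side of O4 in the first minimum, C2 in the second minimum. The torsion O4-C5-N1-C6 goes from about 0° in the first minimum to 61° at the saddle and to about -175° in the second minimum. The dihedral angle O4-C5-N1-C2 goes from about -175° through -56° at the saddle point to about -5°. At the transition state both groups on N1 lean toward O4, one on each face of the carbonyl plane. Just one of the two paths over the top was followed. At the saddle point the angle sum at N1 comes to about 330°; it is 360° in the first minimum and 360° in the second minimum. C5-O4 runs from 1.22 Å through 1.21 Å in the transition state to 1.22 Å. C5-C3 is 1.53 Å in the first minimum, 1.52 Å at the transition state and 1.53 Å in the second minimum. OrbMol v2 was trained to match ωB97M-V/def2-TZVPD. At the saddle point C5-N1 measures 1.44 Å; it is 1.35 Å in the first minimum and 1.35 Å in the second minimum. On the axis at the saddle point the forecaster named 1.45 Å, which is 0.01 Å too long.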